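`C[C:5]1=[C:7](c2ccoc2)[O:6][C:2](=[O:8])[C:3]1=[O:1]`

A methyl group sits on C5 and a furan ring sits on C7, and a double bond joins these two carbons. Next to C7 stands O6, which links it to C2, a carbonyl carbon bearing O8. C3, a second carbonyl carbon, bears O1 and is bonded to both C2 and C5, which completes a five-membered ring. Here is the reaction with its atoms labelled: `C[C:5]1=[C:7](c2ccoc2)[O:6][C:2](=[O:8])[C:3]1=[O:1]>>C[C:5]([C:7](c1ccoc1)=[O:6])=[C:3]=[O:1].[C-:2]#[O+:8]`. As drawn, from left to right, this step is a loss of carbon monoxide from a furan-2,3-dione to an alpha-oxoketene.

What has to change? Two bonds break, O6-C2 and C2-C3, and C2 departs with O8. O6-C7 rises to a double bond, C3-C5 rises to a double bond, C2-O8 rises to a triple bond, and C5-C7 drops to a single bond.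

The geometries come from B3LYP-D3(BJ)/def2-SVP in gas phase: the saddle point and the minima on both sides were optimised there, and every other level is a single point on those geometries. How high is that saddle point, and what becomes of the number when the level changes? Barriers are counted from the reactant at its lowest located minimum; unless something else is named they are given in electronic energy, in the gas phase, at B3LYP-D3(BJ)/def2-SVP.

A careful reader asks for the differences first: which way does each level move the barrier, and by how much? Start with the level whose name differs from the reference in its basis set alone. Set against B3LYP-D3(BJ)/def2-SVP, B3LYP-D3(BJ)/6-31G(d)//B3LYP-D3(BJ)/def2-SVP lowers the barrier, counted from the reactant at its lowest located minimum, by 1.7 kcal/mol, both in electronic energy in the gas phase. Three levels share another name in front, and they can be taken one basis set at a time. Set against B3LYP-D3(BJ)/def2-SVP, M06-2X/6-31G(d)//B3LYP-D3(BJ)/def2-SVP moves the barrier, counted from the reactant at its lowest located minimum, by 0.6 kcal/mol, which counts as about the same, both in electronic energy in the gas phase. What does the next basis set of that group do? Set against B3LYP-D3(BJ)/def2-SVP, M06-2X/6-311+G(d,p)//B3LYP-D3(BJ)/def2-SVP lowers the barrier, counted from the reactant at its lowest located minimum, by 2.3 kcal/mol, both in electronic energy in the gas phase. And the third of the group? Set against B3LYP-D3(BJ)/def2-SVP, M06-2X/def2-TZVP//B3LYP-D3(BJ)/def2-SVP moves the barrier, counted from the reactant at its lowest located minimum, by 0.8 kcal/mol, which counts as about the same, both in electronic energy in the gas phase. One name remains to be tested. Set against B3LYP-D3(BJ)/def2-SVP, PBE0-D3(BJ)/def2-TZVP//B3LYP-D3(BJ)/def2-SVP raises the barrier, counted from the reactant at its lowest located minimum, by 4.3 kcal/mol, both in electronic energy in the gas phase.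

Differences need their reference, so what are the barriers themselves, in the same order? The geometry's own level has a 35.9 kcal/mol barrier in electronic energy above the reactant at its lowest located minimum at B3LYP-D3(BJ)/def2-SVP in the gas phase. Its partner in name has a 34.2 kcal/mol barrier in electronic energy above the reactant at its lowest located minimum at B3LYP-D3(BJ)/6-31G(d)//B3LYP-D3(BJ)/def2-SVP in the gas phase. The next entry is a 36.5 kcal/mol barrier in electronic energy above the reactant at its lowest located minimum at M06-2X/6-31G(d)//B3LYP-D3(BJ)/def2-SVP in the gas phase. Then comes a 33.6 kcal/mol barrier in electronic energy above the reactant at its lowest located minimum at M06-2X/6-311+G(d,p)//B3LYP-D3(BJ)/def2-SVP in the gas phase. The group closes with a 35.1 kcal/mol barrier in electronic energy above the reactant at its lowest located minimum at M06-2X/def2-TZVP//B3LYP-D3(BJ)/def2-SVP in the gas phase. The remaining name carries a 40.2 kcal/mol barrier in electronic energy above the reactant at its lowest located minimum at PBE0-D3(BJ)/def2-TZVP//B3LYP-D3(BJ)/def2-SVP in the gas phase.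

One question is still open: where do the products, `CC(=C=O)C(=O)c1ccoc1` and carbon monoxide, lie relative to the reactant `CC1=C(c2ccoc2)OC(=O)C1=O`? The reference level has a reaction energy in electronic energy between the separate, relaxed molecules of the two sides at B3LYP-D3(BJ)/def2-SVP in the gas phase that comes to 26.0 kcal/mol. Its partner in name has a reaction energy in electronic energy between the separate, relaxed molecules of the two sides at B3LYP-D3(BJ)/6-31G(d)//B3LYP-D3(BJ)/def2-SVP in the gas phase that comes to 25.5 kcal/mol. The next entry is a reaction energy in electronic energy between the separate, relaxed molecules of the two sides at M06-2X/6-31G(d)//B3LYP-D3(BJ)/def2-SVP in the gas phase that comes to 23.3 kcal/mol. Then comes a reaction energy in electronic energy between the separate, relaxed molecules of the two sides at M06-2X/6-311+G(d,p)//B3LYP-D3(BJ)/def2-SVP in the gas phase that comes to 17.1 kcal/mol. The group closes with a reaction energy in electronic energy between the separate, relaxed molecules of the two sides at M06-2X/def2-TZVP//B3LYP-D3(BJ)/def2-SVP in the gas phase that comes to 18.3 kcal/mol. The remaining name carries a reaction energy in electronic energy between the separate, relaxed molecules of the two sides at PBE0-D3(BJ)/def2-TZVP//B3LYP-D3(BJ)/def2-SVP in the gas phase that comes to 28.7 kcal/mol.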